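The bonds change in a ring of six atoms, and a careful reader wants that ring drawn before anything is claimed about it: `Cl[C:8]([CH:9]=[CH2:7])=[CH2:6].C/[N:4]=[CH:5]/C1OCCO1>>C[N:4]1[CH2:6][C:8](Cl)=[CH:9][CH2:7][C@H:5]1C1OCCO1`. As drawn, from left to right, this step is a hetero-Diels-Alder reaction of a diene with a heterodienophile. C7 and C6 are the two methylene ends of the diene, with the chlorine on C8. N4 and C5 are the two ends of the carbon-nitrogen double bond, with the methyl group on N4. C7-C5 and C6-N4 are the two new bonds. C5-N4, C7-C9 and C8-C6 each drop to a single bond, and C9-C8 rises to a double bond. The product is a six-membered ring holding N4, with the chlorine still on C8.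

How high is the saddle point on the way there? Before that can be answered, something else has to be known: when somebody says "the barrier", which quantity is meant, and counted from where? For the energies that come, the level is ωB97M-V/def2-TZVP//B3LYP-D3(BJ)/def2-SVP in the gas phase, the energies are given in electronic energy and a barrier is counted from the separated molecules, unless something else is named. The calculation finds a 20.8 kcal/mol barrier at ωB97M-V/def2-TZVP//B3LYP-D3(BJ)/def2-SVP in the gas phase, in electronic energy, above the separated molecules for the exo transition state.

Does that number survive once the vibrations are counted? Zero-point energy is the vibrational energy that a molecule keeps even in its lowest state. Counting that term, the same saddle point carries a 23.2 kcal/mol barrier at ωB97M-V/def2-TZVP//B3LYP-D3(BJ)/def2-SVP in the gas phase, in electronic energy with zero-point energy, above the separated molecules. What does enthalpy make of it? Enthalpy brings a 22.2 kcal/mol barrier at ωB97M-V/def2-TZVP//B3LYP-D3(BJ)/def2-SVP in the gas phase, in enthalpy, above the separated molecules.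

Free energy comes next, and here two further things have to be named: the treatment of the low modes and the standard state. The harmonic treatment gives a 37.7 kcal/mol barrier at ωB97M-V/def2-TZVP//B3LYP-D3(BJ)/def2-SVP in the gas phase, in free energy (harmonic, 1 atm), above the separated molecules. Does the handling of the low modes change the answer? The treatment after Grimme shows a 37.7 kcal/mol barrier at ωB97M-V/def2-TZVP//B3LYP-D3(BJ)/def2-SVP in the gas phase, in free energy (low modes after Grimme, 1 atm), above the separated molecules. And the standard state? Taken at the other standard state, the harmonic treatment shows a 35.8 kcal/mol barrier at ωB97M-V/def2-TZVP//B3LYP-D3(BJ)/def2-SVP in the gas phase, in free energy (harmonic, 1 M), above the separated molecules. The treatment after Grimme there shows a 35.9 kcal/mol barrier at ωB97M-V/def2-TZVP//B3LYP-D3(BJ)/def2-SVP in the gas phase, in free energy (low modes after Grimme, 1 M), above the separated molecules.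

One question remains: where does the step lead once the saddle point is passed? The step has a reaction energy of -32.0 kcal/mol at ωB97M-V/def2-TZVP//B3LYP-D3(BJ)/def2-SVP in the gas phase, in electronic energy, between the minima at the two ends of the path. It also has a reaction energy of -30.4 kcal/mol at B3LYP-D3(BJ)/def2-SVP in the gas phase, in electronic energy, between the minima at the two ends of the path.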